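Which bonds have to be made here, and which have to be broken? You can read them off the reaction as drawn: `C[S:8][O:4][C@@H:3](c1ccc([N+](=O)[O-])cc1)[C:2]#[CH:7]>>C[S@:8]([CH:7]=[C:2]=[CH:3]c1ccc([N+](=O)[O-])cc1)=[O:4]`. As drawn, from left to right, this step is a [2,3]-sigmatropic rearrangement of a propargylic sulfenate to an allenyl sulfoxide. The new bond on the product side is C7-S8, and the bond that is gone is C3-O4.

What are you looking at on the left? Start at C7, a terminal alkyne carbon with one hydrogen, joined by a triple bond to C2. C2 has a single bond to C3. C3 is a stereocentre, and it bears one hydrogen, a para-nitrophenyl group and O4. O4 has a single bond to S8, and S8 carries a methyl group. That makes the sulfur two-coordinate, with the oxygen and the methyl carbon as its neighbours.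

And on the right? S8 has three neighbours: the methyl carbon, O4 and C7. O4 is a terminal oxygen, bonded to S8 alone, and O4-S8 rises to a double bond. C2-C3 also rises to a double bond, while C7-C2 is drawn as a double bond where the left side has a triple bond. C2 stands at the centre of two cumulated double bonds, with C7 and C3 at the ends of the allene.

What sits at those two ends? C7 bears one hydrogen and S8, and C3 bears one hydrogen and the para-nitrophenyl group. Which atom carries the stereo mark on this side? It is S8.

One set of geometries, optimised at B3LYP-D3(BJ)/def2-SVP, serves both levels; by reaction energy is meant the difference between the reactant and the product, each at its lowest located minimum; the energies are electronic, in the gas phase. The reaction energy of this step is -4.2 kcal/mol at M06-2X/def2-TZVP, -5.9 kcal/mol at ωB97M-V/def2-TZVP; that is a shift of -1.7 kcal/mol. Over 138 counted steps of this class, the median shift is -2.6 kcal/mol and eight of ten fall between -3.4 kcal/mol and -1.9 kcal/mol; this step is among those counted and lies over that span. For a further step of this class, its reaction energy at M06-2X/def2-TZVP less 2.6 kcal/mol stands for the one at ωB97M-V/def2-TZVP, with a margin of 0.8 kcal/mol (how far that span reaches from its median); the margin is on the shift between the two levels alone, not on how accurate either level is. For this step the rule yields -4.2 kcal/mol less 2.6 kcal/mol, that is -6.8 kcal/mol, where ωB97M-V/def2-TZVP gives -5.9 kcal/mol; the two values lie 0.9 kcal/mol apart, outside the margin; if the 2.6 kcal/mol is left out, the gap comes to 1.7 kcal/mol.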